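The structures as drawn already fix most of what this case can ask. The nitrone `[CH2:5]=[N+:8]([O-:6])CC` carries an ethyl group on N8, two hydrogens on C5 and a formal negative charge on O6. Its partner `O=[N+]([O-])/[CH:9]=[CH:1]/C(F)(F)F` bears a nitro group on C9 and a trifluoromethyl group on C1. The reaction as drawn is `CC[N+:8](=[CH2:5])[O-:6].O=[N+]([O-])/[CH:9]=[CH:1]/C(F)(F)F>>CC[N:8]1[CH2:5][C@@H:9]([N+](=O)[O-])[C@H:1](C(F)(F)F)[O:6]1`. Two bonds form, C5-C9 and O6-C1, and a ring of five atoms closes through N8, C5, C9, C1 and O6. In the drawn product, C5-N8 drops to a single bond, and C9-C1 drops to a single bond as well.

The one change is the group on N8: the second member starts from `[CH2:5]=[N+:8]([O-:6])C1CC1`, with a cyclopropyl group where the first has ethyl, and gives `O=[N+]([O-])[C@@H:9]1[CH2:5][N:8](C2CC2)[O:6][C@H:1]1C(F)(F)F`. N8 is the end of neither forming bond. It stands next to C5 and O6, the two nitrone atoms that gain a bond.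

The forecaster reasoned that ethyl would act as a plain sigma-donor. It expected cyclopropyl to donate from its bent ring bonds into the pi system of the nitrone. That donation should raise the occupied frontier orbital of the nitrone and should lower the barrier a little. The same donation would also stabilize the charge-separated reactant, and part of the benefit should be lost along the path. The forecaster judged that neither effect would be large. It expected the two barriers to lie very close together, with cyclopropyl very slightly lower.

The setting, unless another is named: electronic energy, ωB97M-V/def2-TZVP//B3LYP-D3(BJ)/def2-SVP, the gas phase, with a barrier measured from the separated molecules. Each member's transition state is the exo one; the endo paths are not compared here. The blind forecast that the two barriers would come out about the same does not hold: the barrier in electronic energy above the separated molecules at ωB97M-V/def2-TZVP//B3LYP-D3(BJ)/def2-SVP in the gas phase for the ethyl member, 2.6 kcal/mol, is lower than that for the cyclopropyl member, 4.7 kcal/mol. On the size of the separation, the blind forecast of 0.6 kcal/mol for the gap between the two barriers in electronic energy above the separated molecules at ωB97M-V/def2-TZVP//B3LYP-D3(BJ)/def2-SVP in the gas phase came out 1.5 kcal/mol too small. Stated as one difference between the members, the barrier in electronic energy above the separated molecules at ωB97M-V/def2-TZVP//B3LYP-D3(BJ)/def2-SVP in the gas phase of the cyclopropyl member lies 2.1 kcal/mol above that of the ethyl member.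

The discussion now moves to the two transition states. The group on N8 has C5 and O6 as neighbours, and these are the atoms to examine at the forming bonds: C5 in C5-C9 and O6 in O6-C1, with C9 and C1 as their partners on the alkene. The bond orders are of Wiberg's kind, in the IAO basis and the charges are IAO charges, at B3LYP-D3(BJ)/def2-SVP. For these two bonds and these four atoms, the two members are about the same in the C5-C9 distance, the O6-C1 distance, the charge on C5, the charge on O6, the charge on C9 and the charge on C1, all at the transition state. As for the position on the path, the transition state is early in both members.

The end of the step is the next point of comparison: the reaction energy in electronic energy between the separate, relaxed molecules of the two sides at ωB97M-V/def2-TZVP//B3LYP-D3(BJ)/def2-SVP in the gas phase for the ethyl member, -38.0 kcal/mol, and that for the cyclopropyl member, -38.7 kcal/mol, are about the same. Read at the level that supplied the geometries, the barrier in electronic energy above the separated molecules at B3LYP-D3(BJ)/def2-SVP in the gas phase for the cyclopropyl member, -0.3 kcal/mol, is higher than that for the ethyl member, -3.1 kcal/mol.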